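Let us begin at the board with what hangs on the atoms that are about to react. On the left we draw the diene `C/[CH:3]=[CH:2]\[CH:6]=[CH2:5]`: a methyl group sits on C3 at one terminus, and the other terminus, C5, is a methylene end. Beside it we draw the aldehyde `CC(=O)OC[CH:8]=[O:7]`, whose carbonyl carbon C8 carries the acetoxymethyl group, with O7 as the carbonyl oxygen. On the right we draw `CC(=O)OC[C@H:8]1[C@@H:3](C)[CH:2]=[CH:6][CH2:5][O:7]1`, a six-membered ring of C8, C3, C2, C6, C5 and O7, with the methyl group on C3 and the acetoxymethyl group on C8.

Two bonds form: C3-C8 and C5-O7. C8-O7 drops to a single bond, C3-C2 drops to a single bond, C6-C5 drops to a single bond, and C2-C6 rises to a double bond. As drawn, from left to right, this step is a hetero-Diels-Alder reaction of a diene with a heterodienophile.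

We take the saddle point and the minima on both sides as optimised at B3LYP-D3(BJ)/def2-SVP, and every other level we bring in is a single point on those geometries. At the saddle point the reacting atoms form a ring of six atoms, and the arrangement is exo. How high is the barrier at the geometry's own level? What do the other levels give, and how far does each stand from the first?

The setting, unless another is named: electronic energy, B3LYP-D3(BJ)/def2-SVP, the gas phase, with a barrier measured from the separated molecules. In the calculation the step has a 24.2 kcal/mol barrier in electronic energy above the separated molecules at B3LYP-D3(BJ)/def2-SVP in the gas phase. The first single point gives a 33.9 kcal/mol barrier in electronic energy above the separated molecules at B3LYP/def2-SVP//B3LYP-D3(BJ)/def2-SVP in the gas phase. The next one gives a 28.2 kcal/mol barrier in electronic energy above the separated molecules at B3LYP-D3(BJ)/def2-TZVP//B3LYP-D3(BJ)/def2-SVP in the gas phase. Turning to a further level, we find a 30.1 kcal/mol barrier in electronic energy above the separated molecules at ωB97M-V/def2-TZVP//B3LYP-D3(BJ)/def2-SVP in the gas phase. The last single point gives a 31.5 kcal/mol barrier in electronic energy above the separated molecules at ωB97X-D/def2-TZVP//B3LYP-D3(BJ)/def2-SVP in the gas phase.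

Now the two ends of the path: what separates the diene and the aldehyde from the ring? The step has a -27.3 kcal/mol reaction energy in electronic energy between the separate, relaxed molecules of the two sides at B3LYP-D3(BJ)/def2-SVP in the gas phase. The first single point gives a -19.9 kcal/mol reaction energy in electronic energy between the separate, relaxed molecules of the two sides at B3LYP/def2-SVP//B3LYP-D3(BJ)/def2-SVP in the gas phase. The next one gives a -20.1 kcal/mol reaction energy in electronic energy between the separate, relaxed molecules of the two sides at B3LYP-D3(BJ)/def2-TZVP//B3LYP-D3(BJ)/def2-SVP in the gas phase. The further level gives a -28.3 kcal/mol reaction energy in electronic energy between the separate, relaxed molecules of the two sides at ωB97M-V/def2-TZVP//B3LYP-D3(BJ)/def2-SVP in the gas phase. The last single point gives a -26.6 kcal/mol reaction energy in electronic energy between the separate, relaxed molecules of the two sides at ωB97X-D/def2-TZVP//B3LYP-D3(BJ)/def2-SVP in the gas phase.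

Now we set each barrier against the geometry's own level, in the same order. To begin with, going from B3LYP-D3(BJ)/def2-SVP to B3LYP/def2-SVP//B3LYP-D3(BJ)/def2-SVP, in electronic energy in the gas phase, raises the barrier, counted from the separated molecules, by 9.7 kcal/mol. Next, going from B3LYP-D3(BJ)/def2-SVP to B3LYP-D3(BJ)/def2-TZVP//B3LYP-D3(BJ)/def2-SVP, in electronic energy in the gas phase, raises the barrier, counted from the separated molecules, by 4.0 kcal/mol. Then, going from B3LYP-D3(BJ)/def2-SVP to ωB97M-V/def2-TZVP//B3LYP-D3(BJ)/def2-SVP, in electronic energy in the gas phase, raises the barrier, counted from the separated molecules, by 5.9 kcal/mol. And for the last of them, going from B3LYP-D3(BJ)/def2-SVP to ωB97X-D/def2-TZVP//B3LYP-D3(BJ)/def2-SVP, in electronic energy in the gas phase, raises the barrier, counted from the separated molecules, by 7.3 kcal/mol.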